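At the reactant end of the path two molecules lie side by side with all their drawn bonds intact: `[H]/[N:1]=[CH:7]/OC` and `C[CH2:8][NH:3][OH:9]`. In the imine partner, N1 is doubly bonded to C7, and C7 carries a methoxy group. In the other partner, the methylene carbon C8 of an ethyl group is bonded to N3, N3 is bonded to O9, and O9 carries H9.

The products are `CO[CH:7]([NH2:1])[CH2:8]C` and `[O:9]=[NH:3]`. Reading one side against the other gives the list of changes. C8-C7 forms and H9-N1 forms. C8-N3 breaks and O9-H9 breaks. In the drawn structures N3-O9 rises to a double bond and C7-N1 drops to a single bond. The reacting atoms N1, C7, C8, N3, O9 and H9 close a ring of six atoms at the transition state.

Three things are open. Does the ethyl group travel while the hydrogen travels, or does one of them go while the other waits? Where on the path does the top of the energy lie? How high is it?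

A word on conventions comes before any number: the bond orders are of Wiberg's kind, in the IAO basis, and energies are given in electronic energy at B3LYP-D3(BJ)/def2-SVP in the gas phase, unless something else is named, and a barrier is counted from the complex of the two partners.

What does the hydrogen do? It has to leave O9 and arrive at N1, and on these two bonds the calculation finds that along the path O9-H9 and H9-N1 change together.

What does the carbon do? C8 has to let go of N3 and take hold of C7. For this pair, along the path C8-N3 changes before C8-C7. Set against the hydrogen's arrival, along the path C8-C7 lags behind H9-N1. Is there a resting place between these events? In the computed profile the path runs in one stage.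

Where is the top? In the calculation the transition state comes at 45% of the stretch of the path in which the bonds change.

How high is it? The path's own summit is a barrier in electronic energy above the complex of the two partners at B3LYP-D3(BJ)/def2-SVP in the gas phase that comes to 77.3 kcal/mol. A single-point energy on the same geometry yields a barrier in electronic energy above the complex of the two partners at ωB97M-V/def2-TZVP//B3LYP-D3(BJ)/def2-SVP in the gas phase that comes to 86.8 kcal/mol.

What do the atoms look like just past the summit? The thing to look at is C8, which stands between N3 and C7, and H9, which stands between O9 and N1: 50% into the stretch of the path in which the bonds change, the electronic energy at B3LYP-D3(BJ)/def2-SVP in the gas phase stands at 76.9 kcal/mol above the complex of the two partners; C8-C7 is 2.45 Å long (bond order 0.34), H9-N1 is 1.05 Å long (0.76), C8-N3 is 2.29 Å long (0.34), O9-H9 is 1.65 Å long (0.13).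

What remains to be watched from there is the distance from C8 to C7 and the distance from C8 to the departing nitrogen, with the energy alongside. Near the product end of the stretch, 97% into that stretch the energy stands at 54.8 kcal/mol; C8-C7 is 1.82 Å long (bond order 0.84), H9-N1 is 1.02 Å long (0.87), C8-N3 is 2.58 Å long (0.03), O9-H9 is 1.92 Å long (0.04).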